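In `O=[c:9]1[o:5][n:6][c:8](-[c:4]2ccc(-c3ccoc3)s2)[o:1]1>>O=[C:9]=[O:5].c1cc(-c2cc[c:4]([N:6]=[C:8]=[O:1])s2)co1` the bonds to account for are C4-N6, which forms, and C4-C8, N6-O5 and C9-O1, which break. The step drawn here, read from left to right, is a loss of carbon dioxide from a dioxazolone to an isocyanate (the Lossen type).

The ring of `O=[c:9]1[o:5][n:6][c:8](-[c:4]2ccc(-c3ccoc3)s2)[o:1]1` has five atoms: C9, O5, N6, C8 and O1. C4 belongs to a thiophene ring that also carries a furan ring, and it is joined to C8. In the product, N6, C8 and O1 make up the isocyanate group, and C9 and O5 go off in carbon dioxide. C8-O1 rises to a double bond, and so does O5-C9.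

When I read a barrier for a step like this, I want to know what I am being quoted. How high is the saddle point? Which kind of energy is behind the figure, and where does the count start?

Unless the sentence names something else, read every energy as electronic energy at ωB97M-V/def2-TZVP on geometries from B3LYP-D3(BJ)/def2-SVP in the gas phase and every barrier as measured from the reactant at its lowest located minimum. The bare climb comes out as a 44.2 kcal/mol barrier at ωB97M-V/def2-TZVP//B3LYP-D3(BJ)/def2-SVP in the gas phase, in electronic energy, above the reactant at its lowest located minimum.

Now I go through the kinds of energy in turn. With zero-point energy in the count, the saddle point stands at a 41.3 kcal/mol barrier at ωB97M-V/def2-TZVP//B3LYP-D3(BJ)/def2-SVP in the gas phase, in electronic energy with zero-point energy, above the reactant at its lowest located minimum. Enthalpy comes next, with a 41.9 kcal/mol barrier at ωB97M-V/def2-TZVP//B3LYP-D3(BJ)/def2-SVP in the gas phase, in enthalpy, above the reactant at its lowest located minimum. The calculation then has a 41.1 kcal/mol barrier at ωB97M-V/def2-TZVP//B3LYP-D3(BJ)/def2-SVP in the gas phase, in free energy (harmonic, 1 atm), above the reactant at its lowest located minimum.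

The treatment of low modes after Grimme gives each vibration an entropy between that of a harmonic oscillator and that of a free rotor, nearer the rotor the softer the vibration, and it leaves zero-point energy and enthalpy harmonic. That treatment brings a 40.9 kcal/mol barrier at ωB97M-V/def2-TZVP//B3LYP-D3(BJ)/def2-SVP in the gas phase, in free energy (low modes after Grimme, 1 atm), above the reactant at its lowest located minimum.

The last change is the standard state, which brings a 41.1 kcal/mol barrier at ωB97M-V/def2-TZVP//B3LYP-D3(BJ)/def2-SVP in the gas phase, in free energy (harmonic, 1 M), above the reactant at its lowest located minimum. With the low modes treated as above, it brings a 40.9 kcal/mol barrier at ωB97M-V/def2-TZVP//B3LYP-D3(BJ)/def2-SVP in the gas phase, in free energy (low modes after Grimme, 1 M), above the reactant at its lowest located minimum.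

From where is the barrier counted? All the numbers so far use the zero named above. The minimum at the reactant end of the path is a starting point of its own. Counted from there, the climb is a 43.4 kcal/mol barrier at ωB97M-V/def2-TZVP//B3LYP-D3(BJ)/def2-SVP in the gas phase, in electronic energy, above the minimum at the reactant end of the path.

The step leads to `O=C=O` and `O=C=Nc1ccc(-c2ccoc2)s1`. The step has a reaction energy of -38.3 kcal/mol at ωB97M-V/def2-TZVP//B3LYP-D3(BJ)/def2-SVP in the gas phase, in electronic energy, between the minima at the two ends of the path. The step shows a reaction energy of -43.3 kcal/mol at B3LYP-D3(BJ)/def2-SVP in the gas phase, in electronic energy, between the minima at the two ends of the path.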